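The first thing the forecaster thought of on seeing the structures was a six-membered ring closing between two molecules. The step as drawn is `C=C[C:9]([CH:4]=[CH2:3])=[O:2].CN(C)[CH:1]=[CH2:6]>>C=C[C:9]1=[CH:4][CH2:3][CH2:6][C@H:1](N(C)C)[O:2]1`. As drawn, from left to right, this step is a hetero-Diels-Alder reaction of a heterodiene with an alkene. Partner A is `C=C[C:9](=[O:2])[CH:4]=[CH2:3]`, which bears O2, C3, C4 and C9, and partner B is `[CH2:6]=[CH:1]N(C)C`, which bears C1 and C6. In partner A, O2 is double-bonded to C9, C9 is joined to C4, and C4 is double-bonded to C3. O2 and C3 are therefore the two ends of a four-atom chain. In partner B, C1 and C6 are the two ends of a double bond, and the dimethylamino group stands on C1. Two bonds form, C3-C6 and O2-C1. On the drawn structures, C4-C9 rises to a double bond, while C3-C4, C9-O2 and C6-C1 each drop to a single bond.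

The forecaster reasoned that the dimethylamino group would make C6 strongly nucleophilic. It reasoned that the conjugated ketone would make C3 the electron-poor terminus. The forecaster concluded that an electron-rich partner would attack an electron-poor heterodiene in a strongly polar step. The forecaster expected C3-C6 to be well advanced at the transition state because it mistook oxygen for the least nucleophilic terminus, though oxygen is in fact the nucleophilic end of the conjugated ketone. It argued that the nitrogen lone pair should stabilise the positive charge developing on C1. The forecaster pictured a short C3-C6 contact and a long O2-C1 contact. Because the forming bonds should be long and the transfer of charge the main event, the transition state should lie early. The barrier, counted from the weakly bound complex, was expected to include the cost of organising the two partners.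

The optimised structure has C3-C6 at 2.01 Å at the transition state. The forecast of 2.05 Å for C3-C6 turned out 0.04 Å too long, which counts as a hit. For the carbon-oxygen contact, the same structure has O2-C1 at 2.59 Å. The forecast of 2.75 Å for O2-C1 turned out 0.16 Å too long. The product end of the path has C3-C6 at 1.54 Å at the product end of the path and O2-C1 at 1.45 Å.

To follow the bonds themselves, by bond order is meant the Wiberg bond order in the IAO basis, by charge the IAO charge, at B3LYP-D3(BJ)/def2-SVP. The two new bonds show a C3-C6 bond order of 0.50 at the transition state and an O2-C1 bond order of 0.10. Within partner A, the structure has a C4-C9 bond order of 1.28, a C3-C4 bond order of 1.39 and a C9-O2 bond order of 1.52. Partner B contributes a C6-C1 bond order of 1.36. Measured against the two ends of the path, C3-C6 stands at 50% of its change in bond order, and O2-C1 stands at 11% of its change in bond order. The two forming bonds have made 30% of their change in bond order on average. The blind forecast that the transition state would be early holds: this is an early transition state.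

The frontier orbitals come next: partner B has the HOMO of partner B at -5.3 eV at B3LYP-D3(BJ)/def2-SVP, and partner A has the LUMO of partner A at -2.3 eV at B3LYP-D3(BJ)/def2-SVP. The gap from the HOMO of partner B to the LUMO of partner A at B3LYP-D3(BJ)/def2-SVP, 3.0 eV, is smaller than the gap from the HOMO of partner A to the LUMO of partner B at B3LYP-D3(BJ)/def2-SVP, 8.1 eV. Between the two molecules, partner A has taken up 0.37 e of charge at the transition state.

For the energetics, unless something else is named, barriers are counted from the complex of the two partners and given in free energy (low modes after Grimme, 1 atm), in the gas phase, at ωB97M-V/def2-TZVP//B3LYP-D3(BJ)/def2-SVP. The path computed for this step runs through the exo saddle point. The cost of deforming each molecule appears in one comparison: the electronic distortion energy of partner B at B3LYP-D3(BJ)/def2-SVP in the gas phase, 6.9 kcal/mol, is smaller than that of partner A, 14.6 kcal/mol. Set against it stands an electronic interaction energy of -16.2 kcal/mol between the two distorted partners at the transition state at B3LYP-D3(BJ)/def2-SVP in the gas phase. For the step from end to end, the calculation gives a -17.9 kcal/mol reaction energy between the minima at the two ends of the path, in free energy (low modes after Grimme, 1 atm) at ωB97M-V/def2-TZVP//B3LYP-D3(BJ)/def2-SVP in the gas phase. Two barrier figures remain. The electronic one is a 5.2 kcal/mol barrier above the separated molecules, in electronic energy at B3LYP-D3(BJ)/def2-SVP in the gas phase. The other is an 18.7 kcal/mol barrier above the complex of the two partners, in free energy (low modes after Grimme, 1 atm) at ωB97M-V/def2-TZVP//B3LYP-D3(BJ)/def2-SVP in the gas phase. The blind forecast of 19.0 kcal/mol for the barrier in free energy (low modes after Grimme, 1 atm) above the complex of the two partners at ωB97M-V/def2-TZVP//B3LYP-D3(BJ)/def2-SVP in the gas phase turned out 0.3 kcal/mol too high, which counts as a hit.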